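Reading the drawings first. The 3-fluorophenyl member: `C[S@@:6]([CH2:2][C:1](c1cccc(F)c1)=[CH2:5])=[O:8]>>C[S:6][O:8][CH2:5][C:1](c1cccc(F)c1)=[CH2:2]`. The (methoxycarbonyl)methyl member: `COC(=O)C[C:1](=[CH2:5])[CH2:2][S@@:6](C)=[O:8]>>COC(=O)C[C:1]([CH2:5][O:8][S:6]C)=[CH2:2]`. In both, C2 is a methylene bonded to the sulfur S6, which also carries a methyl group and the oxygen O8. C5 is a methylene end, and C1 between them holds the group that varies. The aryl ring is bonded straight to C1; in the other member a methylene spacer stands between C1 and the ester group. C5-O8 forms and C2-S6 breaks, while C5-C1 drops to a single bond, C1-C2 rises to a double bond and S6-O8 drops to a single bond. So the change sits on an atom that makes and breaks no bond as drawn, next to both ends of the allyl unit.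

The forecaster reasoned that the aryl ring would conjugate with the double bond in reactant and product. It expected the ring to conjugate at least as well with the pi density spread over C5, C1 and C2 at the transition state. The forecaster judged that the saturated spacer would offer no such conjugation. It reasoned that dipolar contacts between the ester carbonyl and the sulfoxide oxygen would favour the reactant's lowest minimum, and that they would be partly lost on the way into the cyclic transition state. The forecaster concluded that the 3-fluorophenyl member would have the lower barrier and guessed a figure for the gap.

Conventions first: unless something else is named, an energy here is an electronic energy at ωB97M-V/def2-TZVP on geometries from B3LYP-D3(BJ)/def2-SVP in the gas phase, and a barrier is counted from the reactant at its lowest located minimum. The blind forecast that the 3-fluorophenyl member would have the lower barrier holds: the barrier in electronic energy above the reactant at its lowest located minimum at ωB97M-V/def2-TZVP//B3LYP-D3(BJ)/def2-SVP in the gas phase for the (methoxycarbonyl)methyl member, 29.9 kcal/mol, is higher than that for the 3-fluorophenyl member, 24.9 kcal/mol. On the size of the gap, the blind forecast of 1.5 kcal/mol for the gap by which the 3-fluorophenyl member would lie below the other, both barriers taken in electronic energy above the reactant at its lowest located minimum at ωB97M-V/def2-TZVP//B3LYP-D3(BJ)/def2-SVP in the gas phase, came out 3.5 kcal/mol too small. The barrier in electronic energy above the reactant at its lowest located minimum at ωB97M-V/def2-TZVP//B3LYP-D3(BJ)/def2-SVP in the gas phase of the 3-fluorophenyl member lies 5.0 kcal/mol below that of the (methoxycarbonyl)methyl member.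

Now the transition states, where the reacting atoms form a ring of five atoms in each member. A note for the charges and bond orders: bond orders are Wiberg bond orders in the IAO basis and charges are IAO charges, at B3LYP-D3(BJ)/def2-SVP. The transition state is central in both members. C1 is next to both C2 and C5, so take the two end bonds as a pair, starting from C2-S6, the one that breaks. C2-S6 is further along than C5-O8 at the transition state of the 3-fluorophenyl member, and at the transition state of the (methoxycarbonyl)methyl member, C5-O8 is less advanced than C2-S6. Set side by side, the two members are about the same in the share of its change in bond order that C5-O8 has made, the share of its change in bond order that C2-S6 has made, the charge on C5, the charge on C2 and the charge on O8, all at the transition state.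

That leaves the sulfur. For S6, the charge on S6 at the transition state of the (methoxycarbonyl)methyl member, 0.65 e, is more negative than that at the transition state of the 3-fluorophenyl member, 0.68 e.

Where the step ends: the reaction energy in electronic energy between the separate, relaxed molecules of the two sides at ωB97M-V/def2-TZVP//B3LYP-D3(BJ)/def2-SVP in the gas phase for the 3-fluorophenyl member, 0.6 kcal/mol, is lower than that for the (methoxycarbonyl)methyl member, 2.1 kcal/mol.

Finally the barriers again: the barrier in electronic energy above the reactant at its lowest located minimum at B3LYP-D3(BJ)/def2-SVP in the gas phase for the (methoxycarbonyl)methyl member, 15.8 kcal/mol, is higher than that for the 3-fluorophenyl member, 12.2 kcal/mol.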